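What can I read off this step from its structures, before any number comes in?

Begin with the groups at the reacting atoms in `CN1[CH2:1][CH:9]=[C:3](C(F)F)[CH2:4]1>>Cn1[cH:1][cH:9][c:3](C(F)F)[cH:4]1.[H][H]`. C1 and C4 are both methylene carbons of the ring, each bonded to the nitrogen, which carries a methyl group; the difluoromethyl group sits on C3, right next to C4, and C9, right next to C1, carries one hydrogen. The step drawn here, read from left to right, is a loss of dihydrogen from a five-membered ring (a 1,4-elimination across the ring). On the left stands one molecule, `CN1[CH2:1][CH:9]=[C:3](C(F)F)[CH2:4]1`, a five-membered ring with one nitrogen and with C9-C3 drawn as its double bond. On the right stand two molecules: the pyrrole `Cn1[cH:1][cH:9][c:3](C(F)F)[cH:4]1` and dihydrogen, `[H][H]`. The new bond is H1-H4, and the bonds that are gone are H1-C1 and C4-H4. On the product side, C1 and C4 each bear one hydrogen. C1-C9 and C3-C4 each gain double-bond character, and C9-C3 drops to a single bond.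

Electronic energies in the gas phase are used throughout; only the level of the energy changes: the geometries are those of B3LYP-D3(BJ)/def2-SVP; by reaction energy is meant the difference between the separate, relaxed molecules of the two sides. This step's reaction energy is 2.2 kcal/mol at B3LYP/def2-SVP and 4.0 kcal/mol at B3LYP-D3(BJ)/def2-SVP: the reaction energy shifts by +1.8 kcal/mol. For this class (210 counted steps), the median shift is +1.7 kcal/mol and eight of ten fall between +1.4 kcal/mol and +2.1 kcal/mol; this step, one of those counted, lies inside that span. On a further step of the class, its reaction energy at B3LYP/def2-SVP plus 1.7 kcal/mol stands for the one at B3LYP-D3(BJ)/def2-SVP; the margin is 0.4 kcal/mol, as far as that span reaches from the median; it is the shift's spread that the margin measures: how near either level comes to the true value is another matter. Worked on this step, 2.2 kcal/mol plus 1.7 kcal/mol makes 3.9 kcal/mol; the value computed at B3LYP-D3(BJ)/def2-SVP is 4.0 kcal/mol; 0.1 kcal/mol apart, inside the margin.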